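`C[O:4][C:9](=[O:5])[CH:3]=[C:7](O)O`

Four atoms make up the ring of reacting atoms at the saddle point: O4, C9, C3 and C7. In the reactant `C[O:4][C:9](=[O:5])[CH:3]=[C:7](O)O` the methoxy oxygen O4 is bonded to the ester carbon C9, which carries the carbonyl oxygen O5 and is joined through C3 to C7, the carbon that bears the two hydroxy groups. In the product `C[O:4][C:7](O)(O)[CH:3]=[C:9]=[O:5]` the methoxy group stands on C7. The step is thus a shift of the methoxy group across the three-carbon chain: C7-O4 forms and C9-O4 breaks. The drawn structures show what happens to the carbon chain in the same step. C7-C3 drops to a single bond, and C9-C3 rises to a double bond. C9 is then left with two double bonds, one to C3 and one to O5, while C7 holds three oxygen atoms and C3.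

All three stationary points, the saddle point and the minima on both sides, were optimised at B3LYP-D3(BJ)/def2-SVP; every other level enters as a single point on those geometries. How high is the barrier for this shift, and by how much does the number move when the level changes? On the convention for the energies, what follows is electronic energy at B3LYP-D3(BJ)/def2-SVP in the gas phase wherever nothing else is named, with each barrier counted from the minimum at the reactant end of the path. For the methoxy shift the calculation gives a 42.4 kcal/mol barrier in electronic energy above the minimum at the reactant end of the path at B3LYP-D3(BJ)/def2-SVP in the gas phase. The product minimum is reached with a reaction energy in electronic energy between the minima at the two ends of the path at B3LYP-D3(BJ)/def2-SVP in the gas phase that comes to 22.7 kcal/mol.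

The next level keeps the basis set. On the same stationary points it yields a 43.6 kcal/mol barrier in electronic energy above the minimum at the reactant end of the path at B3LYP/def2-SVP//B3LYP-D3(BJ)/def2-SVP in the gas phase, and going from B3LYP-D3(BJ)/def2-SVP to B3LYP/def2-SVP//B3LYP-D3(BJ)/def2-SVP, in electronic energy in the gas phase, raises the barrier, counted from the minimum at the reactant end of the path, by 1.2 kcal/mol. The energy of the step there is a reaction energy in electronic energy between the minima at the two ends of the path at B3LYP/def2-SVP//B3LYP-D3(BJ)/def2-SVP in the gas phase that comes to 23.7 kcal/mol.

The remaining level differs in both parts of its name. Its single points yield a 46.0 kcal/mol barrier in electronic energy above the minimum at the reactant end of the path at M06-2X/def2-TZVP//B3LYP-D3(BJ)/def2-SVP in the gas phase, with a reaction energy in electronic energy between the minima at the two ends of the path at M06-2X/def2-TZVP//B3LYP-D3(BJ)/def2-SVP in the gas phase that comes to 19.8 kcal/mol. Against the geometry's own level, going from B3LYP-D3(BJ)/def2-SVP to M06-2X/def2-TZVP//B3LYP-D3(BJ)/def2-SVP, in electronic energy in the gas phase, raises the barrier, counted from the minimum at the reactant end of the path, by 3.6 kcal/mol.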